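For the step `[C-:1]#[O+:3].C=[C:9](N)[N:7](C)C>>C=[C:9](N)[C:1](=[O:3])[N:7](C)C`, how far apart do two calculations place the barrier, where does this step stand among its like, and what is to be allowed for on a next step? C9 of the alkene carries a methylene end, an amino group and, through N7, a dimethylamino group, and C1 of carbon monoxide carries O3 alone, by a triple bond, with a formal negative charge on C1 and a formal positive charge on O3. What changes in this step is this: a carbon-carbon bond forms, a carbon-nitrogen bond forms, a carbon-nitrogen bond breaks and a carbon-oxygen triple bond becomes a double bond; the class of this step holds steps that start from two molecules, taken from a public data set and computed anew, that share one pattern of such changes with it. For the class it counts which bonds change and which of them share an atom, nothing else in the molecules; no member has more than 10 non-hydrogen atoms. The carbon of carbon monoxide is taken up between C9 and N7: C1-C9 forms, N7-C1 forms, N7-C9 breaks, and C1-O3 becomes a double bond. C1 stands in three of the four changing bonds, C9 in two and N7 in two. At the saddle point C1, C9 and N7 make up a ring of three atoms, with O3 outside it. The product is an amide: C1 is now a neutral carbonyl carbon bearing O3, the dimethylamino nitrogen N7 and C9, and C9 bears C1 where N7 stood. Counted from the separated molecules: electronic energies, gas phase, geometries from B3LYP-D3(BJ)/def2-SVP throughout. Between M06-2X/def2-TZVP and ωB97M-V/def2-TZVP this step's barrier moves by +1.5 kcal/mol: from 70.1 kcal/mol to 71.6 kcal/mol. For that change the class's median is +0.5 kcal/mol over 68 steps computed alike; eight of ten lie between -0.4 kcal/mol and +1.3 kcal/mol; this step lies over the upper end of that span. The class's median move is small, +0.5 kcal/mol, so it is the allowance that counts; the barrier at ωB97M-V/def2-TZVP of a next step computed alike is estimated by its barrier at M06-2X/def2-TZVP with the class's median added, give or take 0.9 kcal/mol: in the class itself that held for eight of ten or more of the steps. With nothing added this step's barriers at M06-2X/def2-TZVP and at ωB97M-V/def2-TZVP lie 1.5 kcal/mol apart; adding the median gives 70.6 kcal/mol and leaves 1.0 kcal/mol: outside the allowance. This step belongs to the 68 steps counted.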